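On seeing the structures, the forecaster thought of a shift of the methylamino group from one carbon to another across a nitrogen. The drawing supports the bookkeeping. In the reactant `C[C:3](C)=[N:1][C@@H:4](N)[NH:8]C` the nitrogen N8 is bonded to C4, which also carries a free amino group and the imine nitrogen N1. In the product `C[C:3](C)(/[N:1]=[CH:4]/N)[NH:8]C` the methylamino group stands on C3, beside two methyl groups. C4-N8 breaks and N8-C3 forms. C3-N1 drops to a single bond and C4-N1 rises to a double bond. The reacting atoms C3, N1, C4 and N8 form a ring of four atoms at the transition state.

What would a reader without a computer make of this? The forecaster pictured N8 bridging the two carbons in a polarised arrangement, and it thought that the lone pair of N8 and the amino group on C4 would stabilise that arrangement. The forecaster reasoned that a small cyclic transition state and charge separation without a surrounding medium should still be costly, so it expected a high barrier. For the geometry, the forecaster expected the breaking bond to be stretched beyond a normal single bond without being severed. The forming bond should be the longer of the two, the forecaster argued, since C3 was thought to be the harder carbon to reach and the product was expected to be the more stable side. The forecaster judged both bonds to be about midway through their change, and it concluded that the transition state would be central.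

What has to be known before any of this can be weighed? To begin with, whether the stationary point is a true saddle point. The optimised structure has a single imaginary frequency of 439i cm-1. Which bond carries that motion? In the mode, N8-C3 makes up 91% of the stretching of the two forming and breaking bonds in the imaginary mode.

Now the distances. How close has N8 come to C3? The saddle point shows N8-C3 measuring 1.83 Å at the transition state, against N8-C3 measuring 1.47 Å at the product end of the path. On this distance, the blind forecast of 2.05 Å for N8-C3 at the transition state is 0.22 Å longer than the calculated value. And how far has N8 left C4? The calculation finds C4-N8 measuring 1.62 Å, where the starting value is C4-N8 measuring 1.46 Å at the reactant end of the path. The blind forecast of 1.95 Å for C4-N8 at the transition state is 0.33 Å longer than the calculated value.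

Lengths alone do not say how far a bond has changed, and a second measure is needed. For that measure, charges are IAO charges and bond orders are Wiberg bond orders in the IAO basis, at B3LYP-D3(BJ)/def2-SVP. At the saddle point there is N8-C3 with a bond order of 0.57 at the transition state and C4-N8 with a bond order of 0.77. Put on the scale of each bond's own change, N8-C3 stands at 58% of its change in bond order, while C4-N8 stands at 22% of its change in bond order. Does the change fall into separate phases? In the computed path, along the path the bonds change in one stage, and along the path N8-C3 changes before C4-N8. For both bonds at once, on average the two forming and breaking bonds stand at 40% of their change in bond order at the transition state. As to where the saddle point lies on the path, the blind forecast that the transition state would be central does not hold: the saddle point is early.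

Does the migrating nitrogen change its charge on the way? The answer is N8 with a charge of -0.41 e at the reactant end of the path and N8 with a charge of -0.27 e at the transition state. The carbon that receives it is C3 with a charge of 0.20 e at the reactant end of the path and C3 with a charge of 0.30 e at the transition state.

The energies remain, and a convention must be fixed for them: the level is ωB97M-V/def2-TZVP//B3LYP-D3(BJ)/def2-SVP in the gas phase and the energies are given in electronic energy, unless something else is named; a barrier is counted from the minimum at the reactant end of the path. Where does the product lie? The two ends of the path are separated by a reaction energy of -6.7 kcal/mol in electronic energy between the minima at the two ends of the path at ωB97M-V/def2-TZVP//B3LYP-D3(BJ)/def2-SVP in the gas phase. How high is the climb between them? The shift has a barrier in electronic energy above the minimum at the reactant end of the path at ωB97M-V/def2-TZVP//B3LYP-D3(BJ)/def2-SVP in the gas phase that comes to 48.3 kcal/mol. Concerning that height, the blind forecast of 38.0 kcal/mol for the barrier in electronic energy above the minimum at the reactant end of the path at ωB97M-V/def2-TZVP//B3LYP-D3(BJ)/def2-SVP in the gas phase lies 10.3 kcal/mol under the calculated value.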